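How many ways can these two molecules join into a ring, and how do those ways compare at their transition states?

Start with what every way has in common. The two molecules are always the same: the dipole `COC(=O)C[N+:2](=[CH2:1])[O-:3]` and the alkene `O=[N+]([O-])[CH:8]=[CH2:6]`. In the dipole, C1 is doubly bonded to N2, and N2 also carries O3 and a side chain that ends in the ester group. In the alkene, C8 bears the nitro group and C6 is the methylene end. C1 and O3 each have to bond to a carbon of the alkene, with N2 staying between them. Whichever way the molecules meet, two new bonds form in the same step. C1-N2 drops to a single bond, and the double bond between C6 and C8 drops to a single bond. The product holds a ring of five atoms: C1, N2, O3 and the two alkene carbons.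

Now the fork. One way is drawn like this: `COC(=O)C[N+:2](=[CH2:1])[O-:3].O=[N+]([O-])[CH:8]=[CH2:6]>>COC(=O)C[N:2]1[CH2:1][C@@H:8]([N+](=O)[O-])[CH2:6][O:3]1`. Here C1-C8 forms and O3-C6 forms, so the carbon with the nitro group ends up bonded to carbon, and such a path goes by the name substituted carbon at carbon. The other way is drawn like this: `COC(=O)C[N+:2](=[CH2:1])[O-:3].O=[N+]([O-])[CH:8]=[CH2:6]>>COC(=O)C[N:2]1[CH2:1][CH2:6][C@@H:8]([N+](=O)[O-])[O:3]1`. Here C1-C6 forms and O3-C8 forms, so the carbon with the nitro group ends up bonded to oxygen, and the name is substituted carbon at oxygen. Each way comes in an endo and an exo form, with the nitro group as the reference group, and that makes four paths.

Three questions are open. How far have the new bonds come at each transition state? How high is each barrier? And how evenly do the two new bonds share the change?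

Take the bonds to begin with. By bond order is meant the Wiberg bond order in the IAO basis, by charge the IAO charge, at B3LYP-D3(BJ)/def2-SVP. For the pair C1-C8 and O3-C6, the two forming bonds have made 37% of their change in bond order on average at the transition state of the endo substituted carbon at carbon path, and the two forming bonds have made 37% of their change in bond order on average at the transition state of the exo substituted carbon at carbon path. For the pair C1-C6 and O3-C8, the two forming bonds have made 35% of their change in bond order on average at the transition state of the exo substituted carbon at oxygen path, and the two forming bonds have made 34% of their change in bond order on average at the transition state of the endo substituted carbon at oxygen path. Where does that place the transition states along the way? The transition state is early in all four paths.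

The barriers come next. Unless something else is named, barriers are counted from the separated molecules and given in electronic energy, in the gas phase, at ωB97M-V/def2-TZVP//B3LYP-D3(BJ)/def2-SVP. For the pair that joins C1 to C8, the calculation comes to a barrier on the endo substituted carbon at carbon path of 2.7 kcal/mol in electronic energy above the separated molecules at ωB97M-V/def2-TZVP//B3LYP-D3(BJ)/def2-SVP in the gas phase. The exo form has a barrier on the exo substituted carbon at carbon path of 4.9 kcal/mol in electronic energy above the separated molecules at ωB97M-V/def2-TZVP//B3LYP-D3(BJ)/def2-SVP in the gas phase. Turning to the pair that joins C1 to C6, the exo form shows a barrier on the exo substituted carbon at oxygen path of 4.6 kcal/mol in electronic energy above the separated molecules at ωB97M-V/def2-TZVP//B3LYP-D3(BJ)/def2-SVP in the gas phase. The endo form has a barrier on the endo substituted carbon at oxygen path of 3.7 kcal/mol in electronic energy above the separated molecules at ωB97M-V/def2-TZVP//B3LYP-D3(BJ)/def2-SVP in the gas phase.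

How do the two endo paths stand against each other? The barrier in electronic energy above the separated molecules at ωB97M-V/def2-TZVP//B3LYP-D3(BJ)/def2-SVP in the gas phase of the endo substituted carbon at carbon path and that of the endo substituted carbon at oxygen path lie 0.9 kcal/mol apart, which counts as about the same. The endo substituted carbon at carbon path and the endo substituted carbon at oxygen path lie too close to name a winner. And the two exo paths? The barrier in electronic energy above the separated molecules at ωB97M-V/def2-TZVP//B3LYP-D3(BJ)/def2-SVP in the gas phase on the exo substituted carbon at oxygen path, 4.6 kcal/mol, and that on the exo substituted carbon at carbon path, 4.9 kcal/mol, are about the same. Now set each exo path beside the endo path that joins C1 to C8. From the endo substituted carbon at carbon path to the exo substituted carbon at oxygen path the barrier in electronic energy above the separated molecules at ωB97M-V/def2-TZVP//B3LYP-D3(BJ)/def2-SVP in the gas phase goes up by 1.9 kcal/mol, from 2.7 kcal/mol to 4.6 kcal/mol. From the endo substituted carbon at carbon path to the exo substituted carbon at carbon path the barrier in electronic energy above the separated molecules at ωB97M-V/def2-TZVP//B3LYP-D3(BJ)/def2-SVP in the gas phase goes up by 2.2 kcal/mol, from 2.7 kcal/mol to 4.9 kcal/mol. The whole series covers a range of 2.2 kcal/mol between the lowest and the highest value of the barrier in electronic energy above the separated molecules at ωB97M-V/def2-TZVP//B3LYP-D3(BJ)/def2-SVP in the gas phase in the series.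

What of the products? In rising order of the reaction energy in electronic energy between the separate, relaxed molecules of the two sides at ωB97M-V/def2-TZVP//B3LYP-D3(BJ)/def2-SVP in the gas phase: the endo substituted carbon at oxygen path, -42.7 kcal/mol, and the exo substituted carbon at oxygen path, -42.6 kcal/mol, about the same; the endo substituted carbon at carbon path, -37.2 kcal/mol, and the exo substituted carbon at carbon path, -37.2 kcal/mol, about the same.

Now the transition states themselves. How evenly do the two forming bonds share the change? In rising order of the synchronicity at the transition state: the endo substituted carbon at oxygen path, 0.67, and the exo substituted carbon at oxygen path, 0.70, about the same; the endo substituted carbon at carbon path, 0.83, and the exo substituted carbon at carbon path, 0.83, about the same. What do the two alkene carbons carry at that point? The calculation places -0.18 e on C8 at the transition state of the endo substituted carbon at carbon path and -0.18 e on C6. For the endo form that joins O3 to C8, the charges are -0.28 e on C6 at the transition state of the endo substituted carbon at oxygen path and -0.07 e on C8.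

On the two paths that join O3 to C8, which new bond has come further? At the transition state of the endo substituted carbon at oxygen path, C1-C6 is further along than O3-C8, and at the transition state of the exo substituted carbon at oxygen path, C1-C6 is further along than O3-C8.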